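Which bonds have to be made and broken, and between which labelled atoms, in the step `C[C@:9]1([CH:1]=O)[CH:4]=[CH:3][CH:7]=[C:2]1OC(F)(F)F>>C[C:9]1=[CH:4][CH:3]=[CH:7][C@@:2]1(OC(F)(F)F)[CH:1]=O`?

The step drawn here, read from left to right, is a [1,5]-sigmatropic shift of an acyl group around a cyclopentadiene ring.

The bond to be made is C1-C2, and the bond to be broken is C1-C9. Both of these bonds end at C1, the carbon of a formyl group, which bears one hydrogen and a doubly bonded oxygen and keeps both through the step. C9 and C2 are ring neighbours, joined in reactant and product alike.

The reactant has a five-membered ring of carbon atoms. Its ring atoms, in order, are C9, C4, C3, C7 and C2, and C2 is joined to C9. The two double bonds of the ring are C3-C4 and C2-C7, and the single bond C7-C3 lies between them. C9 is the one saturated ring atom: it bears a methyl group and the formyl group, and it is the one stereocentre as drawn. C2 bears a trifluoromethoxy group, attached through its oxygen. C3, C4 and C7 bear one hydrogen each.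

Four ring bonds change their order. C9-C4 rises to a double bond, and C7-C3 rises to a double bond. C2-C7 drops to a single bond, and C3-C4 drops to a single bond. The ring keeps its five atoms.

In the product, C2 is the saturated ring atom and the stereocentre, and it bears the formyl group and the trifluoromethoxy group. C9 is now a doubly bonded ring atom, and its one remaining substituent is the methyl group.

In this class one molecule passes through the saddle point; level, geometries and harmonic frequencies: B3LYP-D3(BJ)/def2-SVP, gas phase; both barriers count from the reactant at its lowest located minimum.

The energy that vibrations keep at absolute zero, the zero-point energy, differs between starting point and saddle point: that difference is added.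

15.9 kcal/mol in electronic energy, 14.9 kcal/mol with zero-point energy: a correction of -1.0 kcal/mol.

In the 145 reactions counted for this class the median correction is -1.0 kcal/mol, four in five from -1.5 kcal/mol to -0.8 kcal/mol.

Taking 1.0 kcal/mol off the electronic barrier of each of these reactions gave the one with zero-point energy to within 0.5 kcal/mol in at least four cases in five: the margin to keep.

Here: 15.9 kcal/mol less 1.0 kcal/mol leaves 14.9 kcal/mol, against 14.9 kcal/mol computed: 0.0 kcal/mol apart, inside the margin.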